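The question is to trace the step `[CH:4]#[N+:1][CH2-:7].C/[CH:9]=[CH:5]\C1OCCO1>>C[C@H:9]1[CH2:7][N:1]=[CH:4][C@H:5]1C1OCCO1` from its reactant end to its product end, and to state where the transition state lies, how high the barrier is and how far the new bonds have come there.

As drawn, from left to right, this step is a 1,3-dipolar cycloaddition of a nitrile ylide to an alkene.

At the reactant end the two partners stand as drawn. The ylide `[CH:4]#[N+:1][CH2-:7]` is a chain of three heavy atoms, C4, N1 and C7, with a formal positive charge on N1 and a formal negative charge on C7. C4 and C7 are the two ends of this chain, and each bears hydrogen only. The alkene `C/[CH:9]=[CH:5]\C1OCCO1` has its double bond between C9 and C5. C9 bears a methyl group, and C5 bears a ring. That substituent ring has five atoms, two of them oxygen, and it appears unchanged on both sides of the arrow.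

Set the two sides of the arrow next to each other and two bonds form: C4-C5 and C7-C9. Each end of the ylide meets one carbon of the alkene: C4 meets C5, which bears the ring, and C7 meets C9, which bears the methyl group. C5-C9 drops to a single bond, and N1-C4 drops from a triple to a double bond. The product `C[C@H:9]1[CH2:7][N:1]=[CH:4][C@H:5]1C1OCCO1` contains a new ring of five atoms. Its members are C4, C5, C9, C7 and N1. N1 is the only nitrogen of that ring, and the formal charges on N1 and C7 are gone as the product is drawn.

Unless something else is named, barriers are counted from the complex of the two partners and given in electronic energy, in the gas phase, at B3LYP-D3(BJ)/def2-SVP. By bond order is meant the Wiberg bond order in the IAO basis.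

The atoms to watch along the path are the ends of the ylide, C4 and C7, and the two alkene carbons that they meet, C5 and C9. At 25% of the stretch of the path in which the bonds change, the electronic energy at B3LYP-D3(BJ)/def2-SVP in the gas phase is 10.3 kcal/mol above the complex of the two partners, with C4-C5 at 2.52 Å (bond order 0.14), C7-C9 at 2.63 Å (0.14).

Where does the transition state lie? The transition state is reached at 34% of the stretch of the path in which the bonds change.

How high does it stand? The calculation gives a barrier of 10.9 kcal/mol above the complex of the two partners, in electronic energy at B3LYP-D3(BJ)/def2-SVP in the gas phase. Beside it stands a barrier of 12.4 kcal/mol above the complex of the two partners, in electronic energy at ωB97M-V/def2-TZVP//B3LYP-D3(BJ)/def2-SVP in the gas phase.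

How far have the two forming bonds come at this saddle point? Early or late is judged here by the bond orders: on average the two forming bonds have come 23% of their way at the transition state (early under 40%, late over 60%), which makes it early; the place on the way, in per cent of the stretch, is a second measure. Along the path the bonds change in one stage.

The bonds to look at now are C4-C5 and C7-C9. At 73% of the stretch of the path in which the bonds change, the electronic energy at B3LYP-D3(BJ)/def2-SVP in the gas phase is 15.7 kcal/mol below the complex of the two partners, with C4-C5 at 1.96 Å (bond order 0.74), C7-C9 at 2.05 Å (0.77). At 73% of that stretch the path is not yet at its end: the energy there lies 49.7 kcal/mol above the minimum at the product end of the path. The step has a reaction energy of -65.4 kcal/mol between the minima at the two ends of the path, in electronic energy at B3LYP-D3(BJ)/def2-SVP in the gas phase. B3LYP-D3(BJ)/def2-SVP puts this step's reaction energy too high: on the same geometries ωB97M-V/def2-TZVP gives -72.7 kcal/mol.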